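The forecaster pictured a bridged bicycle holding two azo units, one of which leaves as dinitrogen while the other stays in the ring.

The drawing settles what has to happen. In `COC[C@]1(C)C[C@:6]2(C)[N:7]=[N:8][C@H:4]1[N:1]=[N:2]2`, C4 and C6 are linked by two nitrogen bridges, N1 with N2 and N7 with N8. C6 carries a methyl group and C4 a hydrogen. Two bonds break, C6-N2 and N1-C4. C6-N7 and C4-N8 rise to double bonds, N1-N2 rises to a triple bond, and N8-N7 drops to a single bond. What stays behind is the six-membered ring `COC[C@@]1(C)C=NN=C(C)C1`, beside `N#N`.

What should the transition state look like? The forecaster reasoned that the driving force would be large, with a very strongly bound fragment set free and a conjugated ring gained. It concluded that the transition state should be early. The two breaking bonds would then have stretched only modestly at the top of the path. The forecaster judged the bond at the methyl-bearing C6 to be a little weaker than the one at C4. It expected C6-N2 to be slightly the longer of the two at the transition state. The forecaster thought that conjugation developing in the product would lower the barrier, and it guessed a value for the height on that reasoning.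

How high is the climb? What follows is electronic energy at ωB97M-V/def2-TZVP on geometries from B3LYP-D3(BJ)/def2-SVP in the gas phase wherever nothing else is named, with each barrier counted from the minimum at the reactant end of the path. For the step as a whole, the calculation gives a reaction energy of -38.2 kcal/mol in electronic energy between the minima at the two ends of the path at ωB97M-V/def2-TZVP//B3LYP-D3(BJ)/def2-SVP in the gas phase. The climb to the saddle point comes out as a 12.3 kcal/mol barrier in electronic energy above the minimum at the reactant end of the path at ωB97M-V/def2-TZVP//B3LYP-D3(BJ)/def2-SVP in the gas phase. The blind forecast of 24.0 kcal/mol for the barrier in electronic energy above the minimum at the reactant end of the path at ωB97M-V/def2-TZVP//B3LYP-D3(BJ)/def2-SVP in the gas phase was 11.7 kcal/mol too high.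

What do the breaking bonds measure at that saddle point? It is a true one, a structure with a single imaginary frequency of 521i cm-1. Of the stretching of the two breaking bonds in the imaginary mode, C6-N2 makes up 52%. Turning to the first of the two bonds, the optimised structures have C6-N2 at 1.48 Å at the reactant end of the path and C6-N2 at 1.84 Å at the transition state. The forecast of 2.12 Å for C6-N2 was 0.28 Å too long.

The second bond is next. The computed path has N1-C4 at 1.47 Å at the reactant end of the path and N1-C4 at 1.79 Å at the transition state. The forecast of 2.02 Å for N1-C4 was 0.23 Å too long.

How far has the electronic reorganisation come at the top? Bond orders are Wiberg bond orders in the IAO basis and charges are IAO charges, at B3LYP-D3(BJ)/def2-SVP. The bonds on their way out show a C6-N2 bond order of 0.53 at the transition state and an N1-C4 bond order of 0.59. The departing nitrogen pair has an N2-N1 bond order of 2.34. In the ring that remains, the saddle point has a C6-N7 bond order of 1.26, a C4-N8 bond order of 1.27 and an N8-N7 bond order of 1.54.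

Measured as progress, C6-N2 has covered 44% of the way to its product bond order, and N1-C4 has covered 40% of the way to its product bond order. The calculation also yields a synchronicity of 0.95 at the transition state, and C6-N2 and N1-C4 are about equally far along at the transition state. Along the path the bonds change in one stage. The two breaking bonds have made 42% of their change in bond order on average at the transition state. The blind forecast that the transition state would be early does not hold: the transition state is central.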